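`Cl[C:2]([CH:5]=[C:3]=[O:10])=[O:8].Cl[C:7]#[CH:6]>>Cl[c:2]1[cH:5][c:3](=[O:10])[c:7](Cl)[cH:6][o:8]1`

`Cl[C:2]([CH:5]=[C:3]=[O:10])=[O:8].FC(F)(F)[C:7]#[CH:6]>>FC(F)(F)[c:7]1[c:3](=[O:10])[cH:5][c:2](Cl)[o:8][cH:6]1`

As drawn, from left to right, either reaction is a [4+2] cycloaddition of an alpha-oxoketene with an alkyne to a 4H-pyran-4-one.

The chloro member and the trifluoromethyl member start from the same molecule, `[O:10]=[C:3]=[CH:5][C:2](=[O:8])Cl`: a three-carbon chain with an acid chloride at one end and a ketene at the other. C2 carries the chlorine and a double bond to O8, C5 with its one hydrogen links C2 to C3, and C3 is the ketene carbon, double-bonded to C5 and to O10. The partner in each case is a terminal alkyne, with a hydrogen on C6 and the varied group on C7. That group is a chlorine atom in the chloro member and a trifluoromethyl group in the trifluoromethyl member; nothing else differs. In both, O8-C6 forms and C3-C7 forms. No bond breaks and no atom leaves. Within the drawn structures, O8-C2 drops to a single bond, C5-C3 drops to a single bond, C2-C5 rises to a double bond, and the triple bond C6-C7 drops to a double bond. The changed group sits directly on an atom that gains a bond, C7. Each product is a six-membered ring holding one oxygen. In that ring O8 sits between C2 and C6, C3 carries O10 as the ring carbonyl, C2 keeps its chlorine, and C7 keeps the varied group.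

A barrier means, for both members, the height above the separated molecules; one set of geometries, from B3LYP-D3(BJ)/def2-SVP, serves both levels; the numbers compared are electronic energies in the gas phase; which barrier is the lower is said only for gaps over 1.0 kcal/mol.

At B3LYP-D3(BJ)/def2-SVP one finds a barrier of 20.8 kcal/mol for the chloro member and of 17.8 kcal/mol for the trifluoromethyl member; between the two lies a gap of 3.0 kcal/mol, the trifluoromethyl member being the lower.

The chloro member comes to a barrier of 28.5 kcal/mol at ωB97M-V/def2-TZVP, the trifluoromethyl member to one of 24.9 kcal/mol: the two lie 3.6 kcal/mol apart, and the trifluoromethyl member has the lower barrier.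

The barriers move by +7.7 kcal/mol for the chloro member and by +7.1 kcal/mol for the trifluoromethyl member between B3LYP-D3(BJ)/def2-SVP and ωB97M-V/def2-TZVP; the gap, the trifluoromethyl member's barrier less the chloro member's, goes from -3.0 kcal/mol to -3.6 kcal/mol: a move of 0.6 kcal/mol.

With 299 pairs of 216 reactions of this class counted, a single barrier moves by a median of 7.6 kcal/mol, the gap of a pair by a median of 0.5 kcal/mol, signs left aside; eight of ten gaps keep within 0.9 kcal/mol; the order that is called at B3LYP-D3(BJ)/def2-SVP, in 196 pairs, stands at ωB97M-V/def2-TZVP in 168, is turned round in none and is too close to call in 28; this pair is among those counted.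

Should a further pair of this class come up, the gap at ωB97M-V/def2-TZVP is usually found within 0.9 kcal/mol of the gap at B3LYP-D3(BJ)/def2-SVP; against a gap's 0.5 kcal/mol, a barrier's own median move is 7.6 kcal/mol: twice as much or more; the 0.9 kcal/mol comes from the spread of the gaps' moves and holds nothing of the error of either level.

This pair's gap moves by 0.6 kcal/mol, within the 0.9 kcal/mol that eight of ten keep; the order of the two holds, with the trifluoromethyl member the lower at B3LYP-D3(BJ)/def2-SVP as at ωB97M-V/def2-TZVP.

How often such an estimate holds was counted on some computed cases of the class; for further cases it may hold less often.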